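Look at the bonds that have to be made and broken in `C/[CH:9]=[CH:10]\c1cccc(Cl)c1.C[C:4](=[O:6])[O:3][OH:7]>>C[C@@H:9]1[C@H:10](c2cccc(Cl)c2)[O:7]1.C[C:4]([OH:6])=[O:3]`. C9-O7, C10-O7 and H7-O6 form; O7-H7 and O7-O3 break. C9-C10 drops to a single bond, O3-C4 rises to a double bond, and C4-O6 drops to a single bond. O7 moves from `C[C:4](=[O:6])[O:3][OH:7]` onto both alkene carbons of `C/C=C\c1cccc(Cl)c1`, and H7 moves from O7 to O6. The product `C[C@H]1O[C@H]1c1cccc(Cl)c1` carries a three-membered ring, and `CC(=O)O` is the acid left behind.

The step drawn here, read from left to right, is an epoxidation of an alkene by a peracid (the Prilezhaev reaction).

Now, what do you call the barrier of this step? Which kind of energy do you quote, and from which zero do you count? Is there one number, or several?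

The setting, unless another is named: electronic energy, ωB97M-V/def2-TZVP//B3LYP-D3(BJ)/def2-SVP, the gas phase, with a barrier measured from the separated molecules.

Start with the bare electronic energy. The calculation assigns the step a barrier that comes to 23.2 kcal/mol above the separated molecules, in electronic energy at ωB97M-V/def2-TZVP//B3LYP-D3(BJ)/def2-SVP in the gas phase.

What comes of that with zero-point energy? The saddle point then has a barrier that comes to 22.7 kcal/mol above the separated molecules, in electronic energy with zero-point energy at ωB97M-V/def2-TZVP//B3LYP-D3(BJ)/def2-SVP in the gas phase. And with enthalpy? You read a barrier that comes to 22.9 kcal/mol above the separated molecules, in enthalpy at ωB97M-V/def2-TZVP//B3LYP-D3(BJ)/def2-SVP in the gas phase.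

Next comes the quantity that enters the rate of a step: the reversible work of carrying the reactants to the transition state at fixed temperature and pressure. What does it come to here? The step carries a barrier that comes to 33.8 kcal/mol above the separated molecules, in free energy (harmonic, 1 atm) at ωB97M-V/def2-TZVP//B3LYP-D3(BJ)/def2-SVP in the gas phase. The low modes are a choice of their own, and their treatment brings a barrier that comes to 35.4 kcal/mol above the separated molecules, in free energy (low modes after Grimme, 1 atm) at ωB97M-V/def2-TZVP//B3LYP-D3(BJ)/def2-SVP in the gas phase.

And the standard state? Change it, and the harmonic treatment gives a barrier that comes to 31.9 kcal/mol above the separated molecules, in free energy (harmonic, 1 M) at ωB97M-V/def2-TZVP//B3LYP-D3(BJ)/def2-SVP in the gas phase. Keep the low-mode treatment, and you have a barrier that comes to 33.5 kcal/mol above the separated molecules, in free energy (low modes after Grimme, 1 M) at ωB97M-V/def2-TZVP//B3LYP-D3(BJ)/def2-SVP in the gas phase.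

Until now every count has begun at the separated molecules. From where else can you count? The two partners form a complex, and that complex is a second zero. Take it as the start, and the saddle point has a barrier that comes to 30.1 kcal/mol above the complex of the two partners, in electronic energy at ωB97M-V/def2-TZVP//B3LYP-D3(BJ)/def2-SVP in the gas phase. The free-energy counterpart is a barrier that comes to 28.3 kcal/mol above the complex of the two partners, in free energy (harmonic, 1 M) at ωB97M-V/def2-TZVP//B3LYP-D3(BJ)/def2-SVP in the gas phase.

How far apart do the two zeros lie? Counted from the complex of the two partners the barrier in electronic energy at B3LYP-D3(BJ)/def2-SVP in the gas phase is 10.3 kcal/mol higher than counted from the separated molecules. The depth of the complex is no sharp number here: in a double-zeta basis close partners borrow each other's basis functions, and that lowers both the complex and the transition state by a few kcal/mol against the separated molecules.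

Where does the step lead?

The path shows a -52.7 kcal/mol reaction energy between the minima at the two ends of the path, in electronic energy at B3LYP-D3(BJ)/def2-SVP in the gas phase.

The step has a -53.9 kcal/mol reaction energy between the minima at the two ends of the path, in electronic energy at ωB97M-V/def2-TZVP//B3LYP-D3(BJ)/def2-SVP in the gas phase.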